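`Cc1c(-c2ccc(S(N)(=O)=O)cc2)[c:3]([C:5]([N:2]2[CH2:1]CCC[CH2:6]2)=[O:7])[s:4]c1-c1ccc(Cl)cc1`

The core is a thiophene, with S4 in its ring and every ring carbon carrying something. Beside S4, C3 holds the carbonyl carbon C5. The next ring carbon holds a benzene ring with a sulfonamide at its far end, then comes a methyl group, and the last ring carbon, on the other side of S4, holds a benzene ring with chlorine at its far end. C5 bears O7 and the nitrogen N2 of a piperidine, whose methylenes C1 and C6 sit on either side of N2.

`Cc1c(-c2ccc(S(N)(=O)=O)cc2)[c:3]([C:5]([N:2]2[CH2:1]CCC[CH2:6]2)=[O:7])[s:4]c1-c1ccc(Cl)cc1`

The part that moves is C5-N2, the link between the carbonyl and the piperidine. What happens here is a turn about the carbon-nitrogen bond in a tertiary amide. C6 and C1 are alike in the drawing, so any gap between the ends comes from the shape of the rest. Both energies and geometries were produced by OrbMol v2 (a neural network potential).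

The forecaster had a note on the starting form, the drawing and the kind of step, and no number. It reasoned that the nitrogen feeds its lone pair into the carbonyl, that turning C5-N2 breaks this overlap, and that the barrier is essentially the lost resonance. At the saddle it pictured N2 going pyramidal, with C5-N2 stretched almost to a single bond. It took a simple dialkyl amide as its yardstick and marked the cost down, judging that the electron-rich thiophene competes with the nitrogen for the carbonyl. It also judged that the aryl group on the neighbouring ring carbon crowds the amide and that the piperidine methylenes clash with the thiophene substituents, strain that rotation partly relieves. With nothing around the molecule to stabilise a polar amide, it went lower still. Seeing C1 and C6 as equivalent, with the end being the start with those methylenes swapped, it looked for hardly any gap between the ends.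

Gas-phase electronic energy is meant, counted from the starting form. The calculation gives a saddle point 10.4 kcal/mol above the start. The barrier rests on a single starting conformer. The step ends 2.9 kcal/mol below its start, leaving 13.3 kcal/mol for the reverse step. On the barrier the forecaster offered 13.0 kcal/mol, which is 2.6 kcal/mol too high. On end minus start the forecaster named 0.1 kcal/mol, which is 3.0 kcal/mol too high. OrbMol v2 approximates ωB97M-V/def2-TZVPD.

Take O7 as your landmark for the shape. The side of O7 is held by C6 in the first minimum and by C1 in the second minimum. The torsion angle O7-C5-N2-C6 is about 5° in the first minimum, 62° at the saddle and about -165° in the second minimum. The dihedral angle O7-C5-N2-C1 reads -62° at the transition state, against about -170° in the first minimum and about 5° in the second minimum. At the saddle point both groups on N2 lean toward O7, one on each face of the carbonyl plane. Now look at the bond itself. At the transition state C5-N2 comes to 1.44 Å; it is 1.36 Å in the first minimum and 1.36 Å in the second minimum. On the axis at the saddle point the forecaster said 1.45 Å, which is 0.01 Å too long. The sum of the three bond angles at N2 reads about 330° at the transition state, against 360° in the first minimum and 359° in the second minimum. The thiophene side takes part as well. C5-C3 reads 1.47 Å in the transition state, against 1.50 Å in the first minimum and 1.50 Å in the second minimum. A turn about C3-C5 comes with the motion. At the transition state the departure from flat about C3-C5 comes to about 0°; it is about 70° in the first minimum and about 50° in the second minimum. Only one of the two paths over the top was calculated.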